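Student: In `CC(=O)ON[CH:3]=O.O=[C:9]=[NH:5]>>CC(=O)ON[C:3](=O)[C:9](=O)[NH2:5]`, which has come furthest at the transition state, the bond between the formyl carbon and its hydrogen, the new carbon-carbon bond to the isocyanate carbon, or the new bond from nitrogen to hydrogen?

Tutor: The drawing shows an N-acetoxy formamide, `CC(=O)ON[CH:3]=O`, and isocyanic acid, `O=[C:9]=[NH:5]`; they join to one product with two neighbouring carbonyl groups, `CC(=O)ON[C:3](=O)[C:9](=O)[NH2:5]`. C3-C9 forms, N5-H3 forms and C3-H3 breaks. For these two molecules, the reactant end of the path is one complex in which the two partners lie side by side.

The Wiberg bond orders (IAO basis, at B3LYP-D3(BJ)/def2-SVP) of the bonds that change, each at the reactant end of the path, at the transition state and at the product end: C3-C9 0.00, 0.25, 0.88; N5-H3 0.00, 0.40, 0.87; C3-H3 0.88, 0.34, 0.00; C9-N5 1.96, 1.54, 1.27. Among the formyl bond to hydrogen and the two new bonds, at the transition state C3-H3, which breaks, has gone through 62% of its change in bond order, the most among the bonds that form or break, and C3-C9, which forms, through 28%, the least. The synchronicity at the transition state is 0.81: it is counted only over the bonds that form or break (C3-C9, N5-H3 and C3-H3), not over those that only change their order, and 1 would mean that all of them have gone through the same share of their change in bond order.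

Again reactant end, transition state, product end of the path: the named atoms' IAO charges, at B3LYP-D3(BJ)/def2-SVP, in e: C3 0.32, 0.18, 0.37; H3 0.10, 0.28, 0.29; N5 -0.49, -0.52, -0.46; C9 0.52, 0.50, 0.39. C3 is the formyl carbon, held between its carbonyl oxygen and the nitrogen that bears the acetoxy group, and of the three places it is at the transition state that C3 is most negative: by 0.14 e against the reactant end of the path, by 0.19 e against the product end. H3 is the formyl hydrogen, which the product shows on the amide nitrogen, and on the way to the transition state H3 has become more positive by 0.18 e: the largest such shift among the named atoms. Added up over the changing bonds that end at one atom, the Wiberg orders at the reactant end of the path, at the transition state and at the product end come to: C3 (C3-C9 and C3-H3): 0.88, 0.59, 0.88, lowest at the transition state; H3 (N5-H3 and C3-H3): 0.88, 0.74, 0.87, lowest at the transition state. Lowest at the transition state, by 0.10 or more against both ends, in 95, neither lowest nor highest by that much in 5, highest in 0: that is how the sum of the orders of an atom's changing bonds stands in every 100 named atoms, in the steps computed for this set as this one was, that have two or more such bonds and are more negative at the transition state than at either end of the path; C3 is among the 95 with the lowest sum at the transition state.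

The reacting atoms C3, H3, N5 and C9 form a ring of four atoms at the transition state. For the passage of H3 through that ring the calculation finds a barrier of 68.1 kcal/mol in electronic energy above the separated molecules at ωB97M-V/def2-TZVP//B3LYP-D3(BJ)/def2-SVP in the gas phase.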